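`C[C@@:4]1(c2ccc(F)cc2)[CH2:3][C:7](=O)[O:2]1`

The bonds to be broken, C3-C7 and C4-O2, stand in this reaction: `C[C@@:4]1(c2ccc(F)cc2)[CH2:3][C:7](=O)[O:2]1>>C[C:4](c1ccc(F)cc1)=[CH2:3].O=[C:7]=[O:2]`. As drawn, from left to right, this step is a loss of carbon dioxide from a beta-lactone ([2+2] cycloreversion to an alkene). The left side is one molecule, the beta-lactone, and its ring has four atoms. Those atoms are O2, C7, C3 and C4, joined in that order, with the ring closed by the bond between C4 and O2. C7 is the carbonyl carbon of the lactone: it has a double bond to an oxygen outside the ring and a single bond to O2. C3 is a methylene group lying between C7 and C4. C4 is the stereocentre as drawn, and beyond its two ring bonds it bears a methyl group and a phenyl ring with fluorine para to the point of attachment. The right side is two molecules. One is the alkene, with C3 as its methylene end and C4 carrying the methyl group and the fluorophenyl ring; the stereocentre is gone from the drawing. The other is carbon dioxide, built from C7, O2 and the carbonyl oxygen. C3-C4 rises to a double bond, and O2-C7 rises to a double bond. No pair of atoms joined on the right side stood apart in the lactone. The comparison is of electronic energies in the gas phase; by reaction energy is meant the difference between the separate, relaxed molecules of the two sides; the geometries come from B3LYP-D3(BJ)/def2-SVP and stay the same at both levels. This step's reaction energy reads -12.5 kcal/mol at B3LYP/def2-SVP and -8.6 kcal/mol at B3LYP-D3(BJ)/def2-SVP: the reaction energy shifts by +3.9 kcal/mol. In this class, with 172 steps counted, the same change of level shifts the reaction energy by +4.2 kcal/mol in the median, by +3.4 kcal/mol to +4.8 kcal/mol in eight of ten; this step, one of those counted, lies inside that span. With a further step of this class in hand, add 4.2 kcal/mol to its reaction energy at B3LYP/def2-SVP to estimate the one at B3LYP-D3(BJ)/def2-SVP, with a margin of 0.8 kcal/mol (how far the span above reaches from its median); such a margin covers the move from one level to the other and says nothing of the error left at the second. Worked on this step, -12.5 kcal/mol plus 4.2 kcal/mol makes -8.3 kcal/mol; the value computed at B3LYP-D3(BJ)/def2-SVP is -8.6 kcal/mol; 0.3 kcal/mol apart, inside the margin.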